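`C[C:2](C)=[C:6](N)O[C:5](N)=[O:7]`

Two bonds have to be made here. C5-C6 forms, and C2-O7 forms. Nothing is cut outright. I write the starting material down with its labels: `C[C:2](C)=[C:6](N)O[C:5](N)=[O:7]`. C2 carries two methyl groups and is double-bonded to C6. C6 carries an amino group and an oxygen. That oxygen links C6 to C5. C5 carries its own amino group and the double bond to O7.

Now the target: `C[C:2]1(C)[O:7][C@:5]2(N)O[C@@:6]21N`. I trace the rings. C2, O7, C5 and C6 make a ring of four atoms. C5, the linking oxygen and C6 make a ring of three atoms. The two rings share C5-C6, so the product is bicyclic. In the drawing, C6-C2 drops to a single bond. C5-O7 drops to a single bond as well. The four reacting atoms form a ring of four atoms at the transition state.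

I fix my questions. Where do the atoms stand near the reactant end of the stretch? Where on the path does the transition state lie? Which of the two new bonds has come further there? How high is the top? Where do the atoms stand near the product end?

I need conventions, and I settle them now. For the bonds, the bond orders are of Wiberg's kind, in the IAO basis and the charges are IAO charges. For the heights, energies are given in electronic energy at B3LYP-D3(BJ)/def2-SVP in the gas phase, unless something else is named, and a barrier is counted from the minimum at the reactant end of the path.

I start at the reactant end and look at the two gaps that have to close, C5 to C6 and C2 to O7. The calculation gives this standing: 4% into the stretch of the path in which the bonds change, the electronic energy at B3LYP-D3(BJ)/def2-SVP in the gas phase stands at 45.8 kcal/mol above the minimum at the reactant end of the path; C5-C6 is 1.96 Å long (bond order 0.08), C2-O7 is 2.39 Å long (0.03).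

Next I look for the saddle point. By the calculation, the transition state lies at 48% of the stretch of the path in which the bonds change. To place it by the bonds themselves, judged by how far the bond changes have come, the transition state is central.

Now the two new bonds at that point. Which one has come further? By the computed bond orders, C5-C6 is further along than C2-O7 at the transition state.

I want a marker for each bond along the stretch. For the carbon-carbon bond, the calculation gives that C5-C6 reaches half of its change at 40% of the stretch of the path in which the bonds change. For the carbon-oxygen bond, C2-O7 reaches half of its change at 57% of that stretch.

Does the path show a pause anywhere? By the calculation, along the path the bonds change in one stage.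

Now the height of the top. The calculation gives a barrier of 78.0 kcal/mol in electronic energy above the minimum at the reactant end of the path at B3LYP-D3(BJ)/def2-SVP in the gas phase. A second treatment on the same geometry gives a barrier of 76.1 kcal/mol in electronic energy above the minimum at the reactant end of the path at ωB97M-V/def2-TZVP//B3LYP-D3(BJ)/def2-SVP in the gas phase.

I go on to the product end. I look at the same two distances again, now as edges of the ring of four atoms. The calculation gives this standing: 94% into the stretch of the path in which the bonds change, the electronic energy at B3LYP-D3(BJ)/def2-SVP in the gas phase stands at 59.0 kcal/mol above the minimum at the reactant end of the path; C5-C6 is 1.44 Å long (bond order 0.89), C2-O7 is 1.69 Å long (0.78).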